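Two ring methylene groups flank each amide nitrogen here, and an acyl group faces them across the bond we care about. In case A, `FC(/C=[CH:1]/[C:2]([N:5]1[CH2:4]CN(c2cc(c(Cl)cc2)Cl)[C@@H]([CH2:6]1)C(=O)NCc1cccs1)=[O:3])(F)F`, C4 and C6 sit on N5, and C2 carries the carbonyl oxygen O3 together with C1, an alkene carbon that leads on to a trifluoromethyl group. In case B, `c1(ccccc1)[C@H]1[CH2:12][N:7]([C:11](=[O:8])[C:13](C)(C)[CH3:10])[CH2:9]CN1C(=O)Nc1ccc(OC)cc1`, C9 and C12 sit on N7, and C11 carries O8 together with C13, the central carbon of a tert-butyl group. The step, each time, is a turn about the carbon-nitrogen bond in a tertiary amide. Alike, then, is the core: an acylated piperazine nitrogen with a ring methylene on each side. The acyl side differs, an alkene arm against a tert-butyl group, and the ring dressing differs too. In case A, C6 leads to the ring carbon holding a carboxamide with a thiophene-methyl arm, and C4 leads through a methylene to a nitrogen bearing a dichlorophenyl ring. In case B, C12 leads to the ring carbon holding a phenyl group, and C9 leads through a methylene to a urea nitrogen, with the urea ending in a methoxyphenyl group. The source of geometries and energies is the neural network potential OrbMol v2. Start with the alkene amide. Numbers mean gas-phase electronic energy, measured from the first minimum. Its path crosses a saddle point 15.6 kcal/mol above the start for case A. One starting conformer of each molecule was followed. The end of case A lies 1.3 kcal/mol above the start. C6 and C4 of case A trade places: C6 is on the side of O3 in the starting form, C4 in the final form. C2-N5 of case A reads 1.44 Å at the top of the barrier, against 1.36 Å in the starting form and 1.36 Å in the final form. The group joined through C2-C1 of case A turns as well. Now to the tert-butyl amide, where the torsions tell the story in detail. Its profile holds an 8.9 kcal/mol barrier for case B and 6.9 kcal/mol for the reverse step of case B. The end of case B lies 2.0 kcal/mol above the start. C9 and C12 of case B trade places: C9 is on the side of O8 in the starting form, C12 in the final form. C11-N7 of case B goes from 1.38 Å in the starting form to 1.44 Å at the top of the barrier and to 1.37 Å in the final form. Watch the ring nitrogen as well. The sum of the three bond angles at N7 of case B moves from 360° through about 335° at the top of the barrier to 360°. Read the next two angles as a pair. In the starting form the torsion angle O8-C11-N7-C9 of case B is about 0°, at the top of the barrier 62°, in the final form about 160°. At the top of the barrier the dihedral angle O8-C11-N7-C12 of case B comes to -65°; it is about 175° in the starting form and about -10° in the final form. At the top of the barrier both groups on N7 of case B lean toward O8, one on each face of the carbonyl plane. The torsion angle N7-C11-C13-C10 of case B reads 58° at the top of the barrier, against about 75° in the starting form and about -5° in the final form. The group joined through C11-C13 of case B turns as well. The potential imitates ωB97M-V with def2-TZVPD. C11-O8 of case B goes from 1.22 Å in the starting form to 1.20 Å at the top of the barrier and to 1.22 Å in the final form. Each molecule has a single located transition state here, and others may exist. Now set the two saddles side by side. Case B passes over a barrier 6.7 kcal/mol lower than that of case A. The acyl groups, the ring substituents and the far ring nitrogens all differ between the two drawings. These are different molecules, so a gap in barrier need not come from the axis alone.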